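The forecaster could see the drawn structures and the bonds that change, and it could see no number of the calculation. The step as drawn is `COC(=O)[c:7]1oc(=O)[cH:3][cH:4][cH:9]1.CC(=O)[C:6]#[CH:2]>>COC(=O)[C@:7]12OC(=O)[C@H:3]([CH:4]=[CH:9]1)[CH:2]=[C:6]2C(C)=O`. The step drawn here, read from left to right, is a Diels-Alder reaction of a 2-pyrone with an alkyne. Partner A is `COC(=O)[c:7]1[cH:9][cH:4][cH:3]c(=O)o1`, which bears C3, C4, C7 and C9, and partner B is `[CH:2]#[C:6]C(C)=O`, which bears C2 and C6. The ring of partner A has six atoms, one of them an oxygen bonded to C7. Two bonds form, C3-C2 and C7-C6. C7 bears the ester group and C6 the acetyl group, while C3 and C2 each carry one hydrogen. In the product C4 and C9 are joined by a double bond, as are C2 and C6, and C3 and C7 are the two bridgehead carbons.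

The forecaster reasoned that the ester group and the acetyl group would make a poorly matched pair. It expected the pyrone ring to give up some delocalization, and it expected the alkyne to bend out of line. The forecaster concluded that the barrier should stand above that of a simple unactivated diene with an activated alkene. The forecaster argued that C3-C2 should be the shorter and better developed bond, since it would join two unsubstituted carbons and the acetyl group should polarize the alkyne toward C2. C7-C6 was expected to stay long, because two fully substituted carbons should meet there with a weaker electronic match. The transition state was expected to lie centrally on the path, neither early nor late.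

The optimised saddle point has a single imaginary frequency of 487i cm-1, and the path has a single stage. At the unsubstituted end the structure has a C3-C2 distance of 2.04 Å at the transition state. The forecast of 2.15 Å for C3-C2 is 0.11 Å longer than the calculated value and counts as a hit. At the substituted end the same structure has a C7-C6 distance of 2.41 Å. The forecast of 2.45 Å for C7-C6 is 0.04 Å longer than the calculated value and counts as a hit. The new sigma bonds end up as a C3-C2 distance of 1.51 Å at the product end of the path and a C7-C6 distance of 1.54 Å.

How far have these bonds come in electronic terms? Here bond orders are Wiberg bond orders in the IAO basis and charges are IAO charges, at B3LYP-D3(BJ)/def2-SVP. The saddle point carries C3-C2 with a bond order of 0.44 at the transition state and C7-C6 with a bond order of 0.24. C3-C2 has covered 44% of the way to its product bond order, and C7-C6 has covered 25% of the way to its product bond order. The two forming bonds have made 34% of their change in bond order on average. The blind forecast that the transition state would be central does not hold: this is an early transition state. Inside the ring, the saddle point has C4-C9 with a bond order of 1.46 at the transition state, C3-C4 with a bond order of 1.33 and C9-C7 with a bond order of 1.37. The alkyne unit stands at C2-C6 with a bond order of 2.38. In the motion across the saddle, C3-C2 makes up 72% of the stretching of the two forming bonds in the imaginary mode, and C7-C6 makes up 28% of the stretching of the two forming bonds in the imaginary mode.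

The energetics come next, and barriers are counted from the complex of the two partners; unless something else is named they are given in electronic energy, in the gas phase, at ωB97M-V/def2-TZVP//B3LYP-D3(BJ)/def2-SVP. On the orbital side, the gap from the HOMO of partner A to the LUMO of partner B at B3LYP-D3(BJ)/def2-SVP, 5.1 eV, is larger than the gap from the HOMO of partner B to the LUMO of partner A at B3LYP-D3(BJ)/def2-SVP, 4.8 eV. In the charges, partner A has given up 0.07 e of charge at the transition state, and partner B has taken up 0.07 e of charge at the transition state. The cost of deforming the two molecules is split between them: the electronic distortion energy of partner A at B3LYP-D3(BJ)/def2-SVP in the gas phase, 20.1 kcal/mol, is larger than that of partner B, 13.0 kcal/mol. The 20.1 kcal/mol of electronic energy to distort partner A, the 13.0 kcal/mol of electronic energy to distort partner B and the electronic interaction energy of -20.5 kcal/mol between them add up to the barrier of 12.6 kcal/mol in electronic energy above the separated molecules at B3LYP-D3(BJ)/def2-SVP in the gas phase. Over the whole step the calculation gives a reaction energy in electronic energy between the minima at the two ends of the path at ωB97M-V/def2-TZVP//B3LYP-D3(BJ)/def2-SVP in the gas phase that comes to -33.6 kcal/mol. For the climb itself, the computed profile has a barrier in electronic energy above the complex of the two partners at ωB97M-V/def2-TZVP//B3LYP-D3(BJ)/def2-SVP in the gas phase that comes to 25.8 kcal/mol. The blind forecast of 26.0 kcal/mol for the barrier in electronic energy above the complex of the two partners at ωB97M-V/def2-TZVP//B3LYP-D3(BJ)/def2-SVP in the gas phase lies 0.2 kcal/mol over the calculated value and counts as a hit.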